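`O=C(c1ccc([C:9]2=[CH:7][C:3](=[O:2])[C:4](=[O:8])[O:1]2)cc1)C(F)(F)F`

Which bonds have to be broken and made among O1, C3, C4, C7 and C9 in `O=C(c1ccc([C:9]2=[CH:7][C:3](=[O:2])[C:4](=[O:8])[O:1]2)cc1)C(F)(F)F>>O=C(c1ccc([C:9]([CH:7]=[C:3]=[O:2])=[O:1])cc1)C(F)(F)F.[C-:4]#[O+:8]`? As drawn, from left to right, this step is a loss of carbon monoxide from a furan-2,3-dione to an alpha-oxoketene.

Take the reactant. You can walk its five-membered ring atom by atom: the ring oxygen O1, then C9, C7, C3 and C4, with C4 joined back to O1. What sits on these atoms? C9 carries the one substituent of the ring, a benzene ring, and that benzene ring bears a trifluoroacetyl group para to C9. C9 and C7 share the ring's carbon-carbon double bond, and C7 carries the one hydrogen of the ring. C3 is a ketone carbon, doubly bound to O2. C4 is the carbonyl carbon next to it, doubly bound to O8 and singly bound to the ring oxygen O1. You therefore have two carbonyl carbons side by side in the ring.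

What has to break? Two bonds: O1-C4 and C4-C3. These are the two bonds that tie C4 to the ring. Cut both, and C4 with O8 is free as carbon monoxide. C4-O8 rises to a triple bond, and the drawing gives C4 a formal negative charge and O8 a formal positive charge.

And what has to be made? As drawn, no bond forms between atoms that were apart; the remaining changes are changes of order along the open chain. O1-C9 rises to a double bond, and C9 now bears O1 as a ketone oxygen, beside the benzene ring and C7. C3-C7 rises to a double bond and C7-C9 drops to a single bond. C3 now bears double bonds to both C7 and O2, the ketene unit of the open product. The trifluoroacetyl group stands unchanged on both sides of the arrow.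

In this class one molecule passes through the saddle point; level, geometries and harmonic frequencies: B3LYP-D3(BJ)/def2-SVP; an ideal gas, 298.15 K, 1 atm; barriers count from the reactant at its lowest located minimum. From electronic to Gibbs free energy a barrier adds three changes: zero-point energy, thermal enthalpy, and entropy times minus the temperature. This reaction's barrier: 27.8 kcal/mol in electronic energy, 23.7 kcal/mol in free energy; the correction is -4.1 kcal/mol. The entropy term alone comes to -2.0 kcal/mol: a single molecule keeps its translation and nearly all its rotation on the way to the saddle point. Four in five of 313 counted reactions of the class show a correction from -4.5 kcal/mol to -3.2 kcal/mol, median -4.0 kcal/mol; here it lies inside that range. A margin of 0.8 kcal/mol around the electronic barrier less 4.0 kcal/mol took in at least four in five of these reactions: keep it for a further reaction. Here: 27.8 kcal/mol less 4.0 kcal/mol leaves 23.8 kcal/mol, against 23.7 kcal/mol computed: 0.1 kcal/mol apart, inside the margin.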